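`Fc1ccc([C@H:4]2[CH:8]=[CH:1][S:6]2)cc1>>Fc1ccc(/[CH:4]=[CH:8]/[CH:1]=[S:6])cc1`

`CO[C@@H:4]1[CH:8]=[CH:1][S:6]1>>CO/[CH:4]=[CH:8]/[CH:1]=[S:6]`

Read from left to right, both reactions drawn here are of one class: each is a four-electron ring opening of a 2H-thiete.

Both the 4-fluorophenyl member and the methoxy member begin from the same four-membered ring, made of one sulfur atom and three carbon atoms. Around that ring S6 is bonded to C1 and to C4, C1 is double-bonded to C8, and C8 is bonded to C4, which is the one saturated ring carbon and bears a hydrogen atom and the group that varies. In each reaction S6-C4 breaks and the ring opens; no new bond joins atoms that were apart. Along the remaining chain S6-C1 rises to a double bond, C8-C4 rises to a double bond, and C1-C8 drops to a single bond. The change from one member to the other lies in a single group, and that group stands directly on C4, an end of the breaking bond. In the 4-fluorophenyl member C4 is attached to a benzene ring through one ring carbon, with fluorine on the ring carbon opposite. In the methoxy member C4 is attached to an oxygen atom that carries a methyl group. Each product is an open-chain thioaldehyde, with sulfur double-bonded to C1 at one end of the chain and the unchanged group on C4 at the other.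

Every barrier below is an electronic energy in the gas phase; both members' barriers are counted from the reactant at its lowest located minimum; two barriers that lie 1.0 kcal/mol or less apart count as too close to call; one set of geometries, from B3LYP-D3(BJ)/def2-SVP, serves both levels.

At B3LYP/def2-SVP the calculation gives 13.4 kcal/mol for the 4-fluorophenyl member and 8.0 kcal/mol for the methoxy member; the gap is 5.4 kcal/mol, and the lower barrier is the methoxy member's.

At B3LYP-D3(BJ)/def2-SVP one finds a barrier of 14.0 kcal/mol for the 4-fluorophenyl member and of 8.4 kcal/mol for the methoxy member; between the two lies a gap of 5.6 kcal/mol, the methoxy member being the lower.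

With the change of level the 4-fluorophenyl member's barrier moves by +0.6 kcal/mol and the methoxy member's by +0.4 kcal/mol; with its sign, as the methoxy member's barrier less the 4-fluorophenyl member's, the gap reads -5.4 kcal/mol and then -5.6 kcal/mol: a move of 0.2 kcal/mol.

Taking the counted pairs of the class together, 54 pairs of 45 reactions, by size, the median move is 0.5 kcal/mol for a barrier and 0.2 kcal/mol for a gap, and eight gaps of ten move by 0.6 kcal/mol or less; the order that is called at B3LYP/def2-SVP, in 38 pairs, stands at B3LYP-D3(BJ)/def2-SVP in 37, is turned round in none and is too close to call in 1; the count holds this pair too.

Where a further pair of the class comes in, what the gap is at B3LYP/def2-SVP serves as the estimate at B3LYP-D3(BJ)/def2-SVP, and 0.6 kcal/mol is what eight of ten keep within; the barriers themselves move at least twice as far: 0.5 kcal/mol in the median against 0.2 kcal/mol; these numbers leave aside how near either level comes to the truth.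

For this pair the gap's move is 0.2 kcal/mol: within the 0.6 kcal/mol of eight in ten; the methoxy member has the lower barrier at B3LYP/def2-SVP and at B3LYP-D3(BJ)/def2-SVP alike: the order holds.

How often such an estimate holds was counted on some computed cases of the class; for further cases it may hold less often.

Outside that comparison, on the same geometries, the more reliable ωB97M-V/def2-TZVP gives barriers of 21.6 kcal/mol for the 4-fluorophenyl member and 13.5 kcal/mol for the methoxy member.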